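`C[C:3](C)=[CH:6]Br.C[C:8](=[O:10])[O:9][OH:2]>>C[C:3]1(C)[C@@H:6](Br)[O:2]1.C[C:8]([OH:10])=[O:9]`

`C[C:3](C)=[CH:6]Br.Clc1ccc([C:8](=[O:10])[O:9][OH:2])cc1>>C[C:3]1(C)[C@H:6](Br)[O:2]1.Clc1ccc([C:8]([OH:10])=[O:9])cc1`

The two reactions shown share their class: either one, taken from left to right as drawn, is an epoxidation of an alkene by a peracid (the Prilezhaev reaction).

Both the methyl member and the 4-chlorophenyl member start from one alkene: C3, which bears two methyl groups, is doubly bonded to C6, which bears bromine and a hydrogen. The partner on each left-hand side is a peracid, in which C8 is doubly bonded to O10 and singly bonded to O9, O9 is joined to O2, and O2 carries H2. Each right-hand side holds an epoxide, a three-membered ring of C3, C6 and O2, beside a carboxylic acid in which C8 is doubly bonded to O9 and singly bonded to O10, and O10 carries the former H2. The new bonds are C3-O2, C6-O2 and H2-O10; O2-H2 and O2-O9 break. C3-C6 drops to a single bond, C8-O10 drops to a single bond, and O9-C8 rises to a double bond. The one group that is changed stands on C8: a methyl group in the methyl member, and in the 4-chlorophenyl member a 4-chlorophenyl group, bonded through the ring carbon opposite the chlorine. On both sides it sits directly on C8, an atom whose bonds change. It belongs to the peracid on the left and to the carboxylic acid on the right, the molecule that holds neither C3 nor C6.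

Reaction energies are ranked with their signs, the more negative being the lower, and not ranked at 1.0 kcal/mol or less apart; the four reaction energies are electronic energies, computed at B3LYP-D3(BJ)/def2-SVP; for both members the reaction energy is taken between the separate, relaxed molecules of the two sides, right-hand side less left-hand side; reactants and products keep their gas-phase structures, and the solvent model is applied to these in a single-point calculation. Taken in the gas phase, the reaction energy is -50.3 kcal/mol in the methyl member's case and -51.3 kcal/mol in the 4-chlorophenyl member's, 1.0 kcal/mol from each other: no lower member is named. In a conductor-like polarizable continuum model of acetonitrile the reaction energy of the methyl member is -52.6 kcal/mol and that of the 4-chlorophenyl member -54.1 kcal/mol, so that the 4-chlorophenyl member lies 1.5 kcal/mol lower. The 4-chlorophenyl member's reaction energy less the methyl member's equals the energy of an exchange on paper, in which the 4-chlorophenyl member's reaction runs forwards and the methyl member's backwards. The shifts from the gas phase to the conductor-like model of acetonitrile are -2.3 kcal/mol (the methyl member) and -2.8 kcal/mol (the 4-chlorophenyl member); the difference reads -1.0 kcal/mol in the gas phase and -1.5 kcal/mol in the conductor-like model of acetonitrile and so changes by 0.5 kcal/mol. For this class the count runs over 570 pairs, which draw on 412 reactions: this change of medium shifts a reaction energy by 2.7 kcal/mol and the difference within a pair by 0.3 kcal/mol, median sizes; in eight pairs out of ten the difference changes by at most 0.8 kcal/mol; a lower member is named in the gas phase in 314 pairs; in the conductor-like model of acetonitrile that member stays lower in 288, gives way in none, and the call is too close in 26; this pair was itself counted. If a further pair from the class is to be judged, estimate the difference in the conductor-like model of acetonitrile by the one in the gas phase; eight times out of ten the two lie within 0.8 kcal/mol; the lower member stays the lower in 288 of 314 pairs that can be ranked; one reaction energy alone shifts by 2.7 kcal/mol in the median, at least double the 0.3 kcal/mol of a difference; the accuracy of the continuum model is not what these counts test. Carried over unchanged, this pair's difference would be off by 0.5 kcal/mol, within the 0.8 kcal/mol allowed; in the gas phase no lower member can be named, while in the conductor-like model of acetonitrile the 4-chlorophenyl member lies lower.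

How often such an estimate holds was counted on some computed cases of the class; for further cases it may hold less often.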